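`CCC(=O)[C:6]1=[CH:9][CH2:7][C:5](=O)[O:1][C@@H:8]1C>>CCC(=O)/[C:6]([CH:9]=[CH2:7])=[CH:8]\C.O=[C:5]=[O:1]`

`CC(C)[C:6]1=[CH:9][CH2:7][C:5](=O)[O:1][C@H:8]1C>>CC(C)/[C:6]([CH:9]=[CH2:7])=[CH:8]\C.O=[C:5]=[O:1]`

The two reactions shown share their class: either one, taken from left to right as drawn, is a retro-hetero-Diels-Alder loss of carbon dioxide from a 3,6-dihydro-2-pyranone to a diene.

Both the propanoyl member and the isopropyl member start from one molecule with a six-membered ring of five carbon atoms and one oxygen atom. The ring runs O1, C5, C7, C9, C6, C8 and back to O1; C5 is a carbonyl carbon, a double bond joins C6 and C9, and C8 bears a methyl group. The right-hand side of each reaction holds two molecules: carbon dioxide, built from C5, O1 and the carbonyl oxygen, and an open-chain diene with the carbon chain C7, C9, C6, C8. C7-C5 and C8-O1 break. C7-C9, C6-C8 and O1-C5 each rise to a double bond, and C9-C6 drops to a single bond. The one group changed is the group on C6: a propanoyl group in the propanoyl member, an isopropyl group in the isopropyl member. On both sides of each reaction it sits on C6, an atom whose bonds change. C6 stands next to C8 and C9, and C9 lies between C6 and C7.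

At neither level is a structure relaxed again: reactants and products stand as optimised at B3LYP-D3(BJ)/def2-SVP; one definition serves both members: right-hand side less left-hand side, taken between the separate, relaxed molecules of the two sides; reaction energies are ranked with their signs, the more negative being the lower, and not ranked at 1.0 kcal/mol or less apart; the four reaction energies are electronic energies, computed for the gas phase.

At M06-2X/def2-TZVP the propanoyl member shows a reaction energy of 8.8 kcal/mol, the isopropyl member one of 7.7 kcal/mol; the difference comes to 1.1 kcal/mol, and the lower value belongs to the isopropyl member.

Taken at ωB97M-V/def2-TZVP, the reaction energy is 8.9 kcal/mol in the propanoyl member's case and 8.1 kcal/mol in the isopropyl member's: a difference of 0.8 kcal/mol, too close to call.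

The isopropyl member's reaction energy less the propanoyl member's equals the energy of an exchange on paper, in which the isopropyl member's reaction runs forwards and the propanoyl member's backwards.

The shifts from M06-2X/def2-TZVP to ωB97M-V/def2-TZVP are +0.1 kcal/mol (the propanoyl member) and +0.4 kcal/mol (the isopropyl member); the difference was -1.1 kcal/mol and becomes -0.8 kcal/mol: a change of 0.3 kcal/mol.

For this class the count runs over 387 pairs, which draw on 306 reactions: a pair's difference changes by a median of 0.3 kcal/mol, against 0.3 kcal/mol for a reaction energy alone, both as sizes; in eight pairs out of ten the change is 0.6 kcal/mol or less; a lower member is named at M06-2X/def2-TZVP in 272 pairs; at ωB97M-V/def2-TZVP that member stays lower in 255, gives way in none, and the call is too close in 17; this pair was itself counted.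

On a further pair from this class, estimate the difference at ωB97M-V/def2-TZVP by the one at M06-2X/def2-TZVP; eight times out of ten the two lie within 0.6 kcal/mol; the ranking is kept in 255 of 272 ranked pairs; in this class one reaction energy alone shifts no more than a difference changes: 0.3 kcal/mol against 0.3 kcal/mol in the median; what is measured is the change of level, not the error of either level.

For this pair the rule is off by 0.3 kcal/mol, a miss within the 0.6 kcal/mol that covers eight pairs in ten; and a ranking is possible at M06-2X/def2-TZVP (the isopropyl member lower) but not at ωB97M-V/def2-TZVP.

How often such an estimate holds was counted on some computed cases of the class; for further cases it may hold less often.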